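Both paths start from the same two molecules, `Fc1cccc([C:8]#[N+:7][O-:5])c1` and `C[C:1]1=[CH:2]C1`, and they part over a single matter: which end of the one meets which end of the other. In the nitrile oxide a chain of three atoms runs C8, N7, O5. C8 carries the fluorophenyl ring and a triple bond to N7; N7 bears a formal positive charge and O5 a formal negative one. In the methylcyclopropene C1 and C2 share the double bond of a three-membered ring. C1 carries the methyl group, C2 a hydrogen, and the remaining ring atom is a methylene group.

Each end of the chain must find a partner among the two alkene carbons, and two pairings exist. On the methyl-bearing carbon at oxygen path, `Fc1cccc([C:8]#[N+:7][O-:5])c1.C[C:1]1=[CH:2]C1>>C[C@@:1]12C[C@@H:2]1[C:8](c1cccc(F)c1)=[N:7][O:5]2`, C8-C2 forms and O5-C1 forms, giving `C[C@@]12C[C@@H]1C(c1cccc(F)c1)=NO2`. On the methyl-bearing carbon at carbon path, `Fc1cccc([C:8]#[N+:7][O-:5])c1.C[C:1]1=[CH:2]C1>>C[C@@:1]12C[C@@H:2]1[O:5][N:7]=[C:8]2c1cccc(F)c1`, C8-C1 forms and O5-C2 forms, giving `C[C@@:1]12C[C@@H:2]1[O:5][N:7]=[C:8]2c1cccc(F)c1`. The remaining changes that the drawings show are shared: C1-C2 drops to a single bond and C8-N7 drops to a double bond. Each product holds a five-membered ring fused at C1-C2 to the three-membered ring, and the ring atoms run in a different sequence: O5, N7, C8, C2, C1 on one side of the fork and O5, N7, C8, C1, C2 on the other. Read off the drawings, the methyl-bearing carbon ends up bonded to oxygen in one product and to the carbon holding the fluorophenyl ring in the other, while the carbon with the hydrogen takes the opposite partner.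

What, then, is open? How long are the two new bonds at each transition state? How high does each transition state lie above the separated molecules? How do the two products stand in energy, and what charges do the reacting atoms carry on the way? Throughout this discussion, by bond order is meant the Wiberg bond order in the IAO basis, by charge the IAO charge, at B3LYP-D3(BJ)/def2-SVP.

At both saddle points the reacting atoms form a ring of five atoms: C1, C2, C8, N7 and O5. Take the pairing of C8 with C2 and of O5 with C1. Its optimised saddle point has lengths of 2.28 Å for C8-C2 and 2.47 Å for O5-C1 at the transition state of the methyl-bearing carbon at oxygen path. The opposite pairing, C8 with C1 and O5 with C2, has lengths of 2.30 Å for C8-C1 and 2.36 Å for O5-C2 at the transition state of the methyl-bearing carbon at carbon path. Where do these two structures stand on the way from the starting molecules to the products? In the calculation, the transition state is early in both paths.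

Next comes the height of these two saddle points. Barriers are counted from the separated molecules; unless something else is named they are given in electronic energy, in the gas phase, at ωB97M-V/def2-TZVP//B3LYP-D3(BJ)/def2-SVP. As computed, going from the methyl-bearing carbon at carbon path to the methyl-bearing carbon at oxygen path lowers the barrier in electronic energy above the separated molecules at ωB97M-V/def2-TZVP//B3LYP-D3(BJ)/def2-SVP in the gas phase by 2.2 kcal/mol, from 11.8 kcal/mol to 9.6 kcal/mol. The methyl-bearing carbon at oxygen path is favoured over the methyl-bearing carbon at carbon path, of the paths computed.

The two products come next. In the calculation, the reaction energy in electronic energy between the separate, relaxed molecules of the two sides at ωB97M-V/def2-TZVP//B3LYP-D3(BJ)/def2-SVP in the gas phase on the methyl-bearing carbon at oxygen path, -76.0 kcal/mol, is lower than that on the methyl-bearing carbon at carbon path, -72.9 kcal/mol.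

Then the transition states themselves, one question at a time. What charges do the two ends of the chain carry? Take C8 and O5: the two paths are about the same in the charge on C8 and the charge on O5, all at the transition state. Now the alkene carbons, where the pairings differ. One saddle point carries -0.20 e on C2 at the transition state of the methyl-bearing carbon at oxygen path and 0.06 e on C1. The other carries -0.13 e on C2 at the transition state of the methyl-bearing carbon at carbon path and -0.02 e on C1.

The geometry calculation has its own energies for the same saddle points: in them, the barrier in electronic energy above the separated molecules at B3LYP-D3(BJ)/def2-SVP in the gas phase on the methyl-bearing carbon at carbon path, 7.8 kcal/mol, is higher than that on the methyl-bearing carbon at oxygen path, 5.6 kcal/mol.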